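Question: how does the open chain `[H]/[N:4]=[C:5](N)\[C:9](C)=[CH:8]\C` close to the four-membered ring `C[CH:8]1[NH:4][C:5](N)=[C:9]1C`, where on the path does the transition state lie, and how high is the climb?

Start with the groups as drawn. N4 is an imine nitrogen that carries one hydrogen and is doubly bonded to C5. C5 also bears an amino group and is singly bonded to C9. C9 carries a methyl group and is doubly bonded to C8, and C8 holds a hydrogen and a methyl group. The four labelled atoms make a chain with N4 and C8 as its ends. In the product these ends are joined, so a ring of four atoms closes. C8-N4 forms. C9-C8 drops to a single bond, C5-C9 rises to a double bond, and C5-N4 drops to a single bond. As drawn, nothing breaks, and the reacting atoms at the transition state make up the same ring of four.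

What would one expect from the structures alone? The forecaster reasoned that a small ring would be bought at the price of the open chain's conjugation, so that the closure should cost energy. It reasoned that the barrier should be the ring's own opening barrier added to that cost. The forecaster thought that the nitrogen in the chain would bring the figure somewhat below that of an all-carbon chain. The amino and methyl groups were expected to matter little for the energy. The forecaster argued that a closure costing energy should have its ends already close at the top, so that the transition state would be late. With a single new bond made in one pericyclic motion, the forecaster expected a smooth path in one stage with no intermediate.

Now follow the path from the reactant end. Two conventions come in here: barriers are counted from the minimum at the reactant end of the path; unless something else is named they are given in electronic energy, in the gas phase, at B3LYP-D3(BJ)/def2-SVP; the charges are IAO charges and the bond orders are of Wiberg's kind, in the IAO basis. The thing to watch is the distance between the two chain ends, and the calculation gives that at 24% of the stretch of the path in which the bonds change the electronic energy at B3LYP-D3(BJ)/def2-SVP in the gas phase is 38.6 kcal/mol above the minimum at the reactant end of the path, with C8-N4 at 2.38 Å (bond order 0.18). Where is the top? According to the calculation, the transition state lies at 60% of the stretch of the path in which the bonds change. On its position: the blind forecast that the transition state would be late holds: judged by how far the bond changes have come, the transition state is late. The height found there by the calculation is a barrier of 53.1 kcal/mol in electronic energy above the minimum at the reactant end of the path at B3LYP-D3(BJ)/def2-SVP in the gas phase. On the same geometries, the second level gives a barrier of 54.1 kcal/mol in electronic energy above the minimum at the reactant end of the path at ωB97M-V/def2-TZVP//B3LYP-D3(BJ)/def2-SVP in the gas phase. On the height: the blind forecast of 42.0 kcal/mol for the barrier in electronic energy above the minimum at the reactant end of the path at B3LYP-D3(BJ)/def2-SVP in the gas phase came out 11.1 kcal/mol too low.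

Beyond the top, look again at the new ring bond and at the energy near the product end, where the calculation finds that at 95% of the stretch of the path in which the bonds change the electronic energy at B3LYP-D3(BJ)/def2-SVP in the gas phase is 40.8 kcal/mol above the minimum at the reactant end of the path, with C8-N4 at 1.73 Å (bond order 0.89). On the course of the bond changes: the blind forecast that the path would run in one stage holds: along the path the bonds change in one stage.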